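`C/[CH:8]=[S+:9]/[O-:4].C[C:5]#[C:2]Br>>C[C@@H:8]1[S:9][O:4][C:5](C)=[C:2]1Br`

`CC(C)/[CH:8]=[S+:9]/[O-:4].C[C:5]#[C:2]Br>>CC(C)[C@@H:8]1[S:9][O:4][C:5](C)=[C:2]1Br`

The two reactions shown share their class: either one, taken from left to right as drawn, is a 1,3-dipolar cycloaddition of a sulfine (a thiocarbonyl oxide) to an alkyne.

The alkyne is the same in the methyl member and the isopropyl member: C2 and C5 are joined by a triple bond, with bromine on C2 and a methyl group on C5. Each left-hand side is this alkyne plus a sulfine, in which C8 is double-bonded to S9, S9 carries a formal plus charge and is bonded to O4, and O4 carries a formal minus charge. Each right-hand side is one neutral molecule, a ring of five atoms running C8, S9, O4, C5, C2 and back to C8. Two bonds are new on the right-hand side: C8-C2 and O4-C5. No bond between two atoms is gone outright. C8-S9 drops to a single bond. C2-C5 is a triple bond on the left-hand side and a double bond on the right-hand side. The one group that is changed sits on C8: a methyl group in the methyl member, an isopropyl group in the isopropyl member. On the left-hand side it is attached directly to C8, an atom of the C8-S9 double bond. On the right-hand side it is still attached to C8, now the ring carbon that carries the new C8-C2 bond.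

Structures are not part of the comparison: reactants and products are those optimised at B3LYP-D3(BJ)/def2-SVP for both levels; which member has the lower, that is the more negative, reaction energy is said only for differences above 1.0 kcal/mol; a reaction energy is, for both members, the difference between the separate, relaxed molecules of the two sides, left-hand side subtracted from right-hand side; the four reaction energies are electronic energies, computed for the gas phase.

The methyl member's reaction energy at B3LYP/def2-SVP amounts to -61.9 kcal/mol, the isopropyl member's to -61.9 kcal/mol, one and the same value to the tenth: no lower member is named.

The methyl member has a reaction energy of -69.8 kcal/mol at B3LYP-D3(BJ)/def2-SVP, the isopropyl member one of -71.9 kcal/mol; the difference comes to 2.1 kcal/mol, and the lower value belongs to the isopropyl member.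

Run the isopropyl member's reaction forwards and the methyl member's backwards, on paper: the energy of that exchange is the isopropyl member's reaction energy less the methyl member's.

The shifts from B3LYP/def2-SVP to B3LYP-D3(BJ)/def2-SVP are -7.9 kcal/mol (the methyl member) and -10.0 kcal/mol (the isopropyl member); the difference reads 0.0 kcal/mol at B3LYP/def2-SVP and -2.1 kcal/mol at B3LYP-D3(BJ)/def2-SVP and so changes by 2.1 kcal/mol.

For 566 counted pairs from 461 reactions of the class, one reaction energy shifts by 8.4 kcal/mol and a pair's difference by 0.7 kcal/mol (median sizes); in eight pairs out of ten the difference changes by 1.3 kcal/mol at most; a lower member can be named at B3LYP/def2-SVP in 429 pairs: at B3LYP-D3(BJ)/def2-SVP the same member is lower in 390, the other in 1, and the call is too close in 38; the pairs counted for the class include this pair.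

For one more pair from the class, take the difference at B3LYP-D3(BJ)/def2-SVP to be its value at B3LYP/def2-SVP: within 1.3 kcal/mol of that value eight times out of ten; in 390 of the 429 ranked pairs the lower member stays the same; for a single reaction energy the median shift is 8.4 kcal/mol: at least twice a difference's 0.7 kcal/mol; whether either level is right in itself, these counts do not say.

Carried over unchanged, this pair's difference would be off by 2.1 kcal/mol, outside the 1.3 kcal/mol allowed; and a ranking is possible at B3LYP-D3(BJ)/def2-SVP (the isopropyl member lower) but not at B3LYP/def2-SVP.

How often such an estimate holds was counted on some computed cases of the class; for further cases it may hold less often.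

A basis as small as def2-SVP describes oxidised sulfur poorly. On the same geometries the more reliable ωB97M-V/def2-TZVP gives reaction energies of -58.2 kcal/mol for the methyl member and -59.8 kcal/mol for the isopropyl member.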